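Let us take this step slowly, and you can read along from the drawing. The reactant `C[c:8]1[c:2](O)o[cH:7][c:6]1N` is a five-membered ring with one oxygen in it. What sits on the reacting atoms? C2 carries a hydroxyl group and is bonded to the ring oxygen. C8 carries a methyl group, C6 an amino group, and C7 only a hydrogen; C7 is the other neighbour of the ring oxygen. Around the ring, then, you walk from C2 to C8, to C6, to C7, and through the oxygen back to C2.

Now look at the product, `C[C:8]1=[C:6](N)[CH:7]2O[C:2]21O`. What is new? C2-C7 forms, a bond across the ring between the two carbons that flank the oxygen. That leaves you with two fused rings: a three-membered one made of C2, C7 and the oxygen, and a four-membered one made of C2, C8, C6 and C7. In the drawn product C6-C8 is the double bond of the four-membered ring, still with its methyl and amino groups at the two ends.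

The whole change is `C[c:8]1[c:2](O)o[cH:7][c:6]1N>>C[C:8]1=[C:6](N)[CH:7]2O[C:2]21O`. The questions are these. How high is the saddle point above the reactant minimum? And how does that number depend on the level at which you ask for it? Before any energy you need the convention: the level is B3LYP-D3(BJ)/def2-SVP in the gas phase and the energies are given in electronic energy, unless something else is named; a barrier is counted from the minimum at the reactant end of the path. The saddle point and the minima on both sides were optimised there, and every other level is a single point on those geometries.

Shifts come before barriers. What does the dispersion term do? In this calculation, at B3LYP-D3(BJ)/def2-SVP, in electronic energy, the D3(BJ) dispersion term moves the barrier, counted from the minimum at the reactant end of the path, by 0.7 kcal/mol, which counts as about the same. And what happens when you change to the other level? The computed answer is that going from B3LYP-D3(BJ)/def2-SVP to M06-2X/def2-TZVP//B3LYP-D3(BJ)/def2-SVP, in electronic energy in the gas phase, lowers the barrier, counted from the minimum at the reactant end of the path, by 1.2 kcal/mol.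

Now you can put the barriers themselves side by side: on the geometries optimised at B3LYP-D3(BJ)/def2-SVP, the saddle point's and those of the minima on both sides, the barrier in electronic energy above the minimum at the reactant end of the path in the gas phase comes to 80.6 kcal/mol at B3LYP-D3(BJ)/def2-SVP, 79.9 kcal/mol at B3LYP/def2-SVP and 79.4 kcal/mol at M06-2X/def2-TZVP.

What about the two ends of the path? For the geometry's own level the calculation finds a 61.2 kcal/mol reaction energy in electronic energy between the minima at the two ends of the path at B3LYP-D3(BJ)/def2-SVP in the gas phase. With the dispersion term left out you get a 60.3 kcal/mol reaction energy in electronic energy between the minima at the two ends of the path at B3LYP/def2-SVP//B3LYP-D3(BJ)/def2-SVP in the gas phase. The remaining single points yield a 57.4 kcal/mol reaction energy in electronic energy between the minima at the two ends of the path at M06-2X/def2-TZVP//B3LYP-D3(BJ)/def2-SVP in the gas phase.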